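`F[C@H:1]1[CH2:3][CH:5]=[N:7]1`

Look at four bonds, C3-C1, C3-C5, N7-C1 and C5-N7, and find them in this reaction: `F[C@H:1]1[CH2:3][CH:5]=[N:7]1>>F/[CH:1]=[N:7]\[CH:5]=[CH2:3]`. The step drawn here, read from left to right, is a four-electron ring opening of a 1-azetine.

What do you have on the left? You have a ring of four atoms, which you can walk as C1, C3, C5, N7 and back to C1. C5 and N7 share the one double bond of the ring, and C5 carries a single hydrogen. N7 carries neither a hydrogen nor a group. C3 is a methylene group with its two hydrogens. C1 bears a fluorine and a hydrogen, and it is a stereocentre, drawn with a defined configuration. The fluorine is the one substituent in the molecule, and it stands on an end of the bond that has to go.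

Which bond is that? C3-C1 breaks, and the ring opens there. Does anything form between atoms that were apart? No: every other pair on your list is already bonded in the reactant, and those bonds change their order. C3-C5 rises to a double bond. N7-C1 rises to a double bond as well. C5-N7 drops to a single bond.

What is new on the right? You now have an open chain, running C1, N7, C5, C3. C3 has become a terminal methylene group. C1 still bears its fluorine and its hydrogen, but it is no longer a stereocentre, and the fluorine is drawn on the same side of N7-C1 as C5.

Barriers from the reactant at its lowest located minimum, in electronic energy, in the gas phase, on geometries optimised at B3LYP-D3(BJ)/def2-SVP. From B3LYP/def2-SVP to B3LYP-D3(BJ)/def2-SVP this step's barrier goes from 40.8 kcal/mol to 40.6 kcal/mol: by -0.2 kcal/mol. Its class, 328 steps computed alike, has a median of -0.3 kcal/mol for that change, with eight of ten from -1.3 kcal/mol to +0.3 kcal/mol: this step lies inside that span. The class's median move, -0.3 kcal/mol, is small: what counts on a next step of this class computed alike is the allowance: the barrier at B3LYP/def2-SVP with the median added came within 1.0 kcal/mol of the barrier at B3LYP-D3(BJ)/def2-SVP in eight of ten or more of these steps. On this step itself 40.8 kcal/mol with the median added gives 40.5 kcal/mol, 0.1 kcal/mol from the 40.6 kcal/mol at B3LYP-D3(BJ)/def2-SVP: within that allowance.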